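The bonds to be made and broken stand in this reaction: `O=[N+]([O-])c1ccc([C:9]#[CH:2])cc1.C[B:6](Cl)[Cl:4]>>C[B:6](Cl)/[C:9](c1ccc([N+](=O)[O-])cc1)=[CH:2]\[Cl:4]`. C9-B6 forms, C2-Cl4 forms, and B6-Cl4 breaks. Cl4 leaves boron and ends up on C2, the terminal carbon that keeps its hydrogen. B6 keeps its methyl group and its other chlorine and ends up on C9, the carbon that bears the ring with the nitro group. C9-C2 is a triple bond in the alkyne and a double bond in the product. The step drawn here, read from left to right, is a haloboration of an alkyne, boron and the halogen adding to one side over four centres.

How high does the saddle point of this step stand above the two starting molecules? And is that height a single figure, or does it depend on the kind of energy quoted?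

Start with the convention: the level is ωB97M-V/def2-TZVP//B3LYP-D3(BJ)/def2-SVP in the gas phase, the energies are given in electronic energy and a barrier is counted from the separated molecules, unless something else is named. The calculation places the climb at a 21.6 kcal/mol barrier at ωB97M-V/def2-TZVP//B3LYP-D3(BJ)/def2-SVP in the gas phase, in electronic energy, above the separated molecules.

What happens once zero-point energy is counted? The step then carries a 22.3 kcal/mol barrier at ωB97M-V/def2-TZVP//B3LYP-D3(BJ)/def2-SVP in the gas phase, in electronic energy with zero-point energy, above the separated molecules. The barrier, counted from the separated molecules, moves by 0.7 kcal/mol when electronic energy with zero-point energy takes the place of electronic energy at B3LYP-D3(BJ)/def2-SVP in the gas phase: the two values count as about the same.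

The enthalpy of activation is the difference in enthalpy between the saddle point and the separated molecules, with the thermal energy of motion counted at each end. How does the step read in that kind of energy? The calculation yields a 21.8 kcal/mol barrier at ωB97M-V/def2-TZVP//B3LYP-D3(BJ)/def2-SVP in the gas phase, in enthalpy, above the separated molecules. The barrier, counted from the separated molecules, moves by 0.2 kcal/mol when enthalpy takes the place of electronic energy at B3LYP-D3(BJ)/def2-SVP in the gas phase: the two values count as about the same.

What does free energy make of the same saddle point? With every vibration treated as harmonic, the step faces a 35.4 kcal/mol barrier at ωB97M-V/def2-TZVP//B3LYP-D3(BJ)/def2-SVP in the gas phase, in free energy (harmonic, 1 atm), above the separated molecules. The barrier, counted from the separated molecules, rises by 13.8 kcal/mol when free energy (harmonic, 1 atm) takes the place of electronic energy at B3LYP-D3(BJ)/def2-SVP in the gas phase.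

Does the treatment of the low modes matter? Handled after Grimme, they give a 36.0 kcal/mol barrier at ωB97M-V/def2-TZVP//B3LYP-D3(BJ)/def2-SVP in the gas phase, in free energy (low modes after Grimme, 1 atm), above the separated molecules.

What of the standard state? The harmonic treatment now yields a 33.5 kcal/mol barrier at ωB97M-V/def2-TZVP//B3LYP-D3(BJ)/def2-SVP in the gas phase, in free energy (harmonic, 1 M), above the separated molecules. The Grimme treatment yields a 34.1 kcal/mol barrier at ωB97M-V/def2-TZVP//B3LYP-D3(BJ)/def2-SVP in the gas phase, in free energy (low modes after Grimme, 1 M), above the separated molecules.

Where does the step lead? The step has a -8.0 kcal/mol reaction energy at ωB97M-V/def2-TZVP//B3LYP-D3(BJ)/def2-SVP in the gas phase, in electronic energy, between the minima at the two ends of the path. The path also shows a -9.2 kcal/mol reaction energy at B3LYP-D3(BJ)/def2-SVP in the gas phase, in electronic energy, between the minima at the two ends of the path.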